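`C[N+:3]([B-:2](F)(F)[CH2:4][C:9](c1ccco1)=[CH2:6])=[CH2:8]>>C[N:3]([B:2](F)F)[CH2:8][CH2:6][C:9](c1ccco1)=[CH2:4]`

`C[N+:3]([B-:2](F)(F)[CH2:4][C:9](c1ccccc1Cl)=[CH2:6])=[CH2:8]>>C[N:3]([B:2](F)F)[CH2:8][CH2:6][C:9](c1ccccc1Cl)=[CH2:4]`

Taken from left to right as drawn, each of the two reactions is a transfer of the allyl group from boron to the imine carbon within the adduct of an allylborane with an imine, over a ring of six, giving an aminoborane.

Both reactions share one reacting framework, and the atom labels run alike through the two members. On the left-hand side of each stands one molecule in which B2 carries two fluorine atoms and is bonded to N3 and C4. N3 bears a methyl group and is doubly bonded to the methylene carbon C8. C4 is a methylene carbon joined to C9, and C9 is doubly bonded to the terminal methylene carbon C6. As drawn, this molecule has a formal negative charge on B2 and a formal positive charge on N3. On the right-hand side of each stands one uncharged molecule, in which N3 is bonded to B2, the methyl group and C8. The right-hand side has a new bond, C6-C8, and C4-B2 is lost. C6-C9 drops to a single bond, N3-C8 drops to a single bond, and C9-C4 rises to a double bond, which makes C4 the terminal methylene carbon. The changed group is the one on C9. In the 2-furyl member it is a furan ring bound through the carbon next to its oxygen; in the 2-chlorophenyl member it is a benzene ring with chlorine on the carbon next to the point of attachment. On both sides of each reaction this group stands on C9, itself an atom whose bonds change, next to C4 and C6.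

The same structures, those optimised in the gas phase, are used in both media; which member has the lower, that is the more negative, reaction energy is said only for differences above 1.0 kcal/mol; the level B3LYP-D3(BJ)/def2-SVP and electronic energy are common to the four reaction energies; either member's reaction energy is a difference between the reactant and the product, each at its lowest located minimum: right-hand side less left-hand side.

Taken in the gas phase, the reaction energy is -23.4 kcal/mol in the 2-furyl member's case and -24.7 kcal/mol in the 2-chlorophenyl member's; the two differ by 1.3 kcal/mol, with the 2-chlorophenyl member the lower.

The 2-furyl member's reaction energy in a conductor-like polarizable continuum model of acetonitrile amounts to -17.5 kcal/mol, the 2-chlorophenyl member's to -18.5 kcal/mol; with a difference of 1.0 kcal/mol no lower member is named.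

The 2-chlorophenyl member's reaction energy less the 2-furyl member's equals the energy of an exchange on paper, in which the 2-chlorophenyl member's reaction runs forwards and the 2-furyl member's backwards.

As the medium changes, the 2-furyl member's reaction energy shifts by +5.9 kcal/mol, the 2-chlorophenyl member's by +6.2 kcal/mol; with its sign, the difference is -1.3 kcal/mol before and -1.0 kcal/mol after the change, 0.3 kcal/mol apart.

For 182 counted pairs from 134 reactions of the class, by size, reaction energies shift by 5.5 kcal/mol in the median and differences change by 0.6 kcal/mol; eight in ten differences change by no more than 1.2 kcal/mol; of 102 pairs with a lower member in the gas phase, that member is still the lower in the conductor-like model of acetonitrile in 86, the other one in none, and the call is too close in 16; this pair was itself counted for the class.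

For one more pair from the class, the difference in the gas phase serves as the estimate in the conductor-like model of acetonitrile, to within 1.2 kcal/mol eight times out of ten; in 86 of the 102 ranked pairs the lower member stays the same; one reaction energy alone shifts by 5.5 kcal/mol in the median, at least double the 0.6 kcal/mol of a difference; the accuracy of the continuum model is not what these counts test.

Carried over unchanged, this pair's difference would be off by 0.3 kcal/mol, within the 1.2 kcal/mol allowed; in the gas phase the lower reaction energy belongs to the 2-chlorophenyl member; in the conductor-like model of acetonitrile the call is too close.

How often such an estimate holds was counted on some computed cases of the class; for further cases it may hold less often.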